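`c1ccc([C:6]#[N+:4][CH-:9]/[CH:3]=[CH:8]\[CH3:10])cc1`

We begin at the board with the two bonds that have to change, H10-C6 forming and H10-C10 breaking, in `c1ccc([C:6]#[N+:4][CH-:9]/[CH:3]=[CH:8]\[CH3:10])cc1>>c1ccc(/[CH:6]=[N:4]/[CH:9]=[CH:3]\[CH:8]=[CH2:10])cc1`. As drawn, from left to right, this step is a [1,6] shift of hydrogen from a methyl group, cis to the dipole on the far carbon of the vinyl group, to the nitrile carbon of a C-vinyl nitrile ylide, giving a 2-azatriene.

Let us read the drawing slowly. H10 starts on C10, the methyl carbon attached to C8. Its destination is C6, which carries the phenyl ring and a triple bond to N4. The chain between them passes through C8, C3, C9 and N4, with formal positive charge on N4 and formal negative charge on C9. In the product, C10-C8 rises to a double bond, C3-C9 rises to a double bond, C8-C3 drops to a single bond, and C6-N4 drops to a double bond. So the hydrogen moves from one end of the chain to the other while the pi bonds rearrange along it.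

That leaves us with several open questions. How long are the two partial bonds to H10 at the saddle point? How far has each one come? What happens along the chain meanwhile? And how much does it cost?

The optimised transition state has lengths of 1.45 Å for H10-C6 and 1.29 Å for H10-C10 at the transition state. A word on our terms: charges are IAO charges and bond orders are Wiberg bond orders in the IAO basis, at B3LYP-D3(BJ)/def2-SVP. On that scale, the saddle point carries an H10-C6 bond order of 0.38 at the transition state and an H10-C10 bond order of 0.55. H10-C6 has covered 41% of the way to its product bond order, and H10-C10 has covered 42% of the way to its product bond order. At the transition state, H10-C10 and H10-C6 are about equally far along. The two forming and breaking bonds have made 42% of their change in bond order on average at the transition state, and the transition state is central.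

Now we walk along the chain. From the C10 end, we meet a C10-C8 bond order of 1.26 at the transition state and a C8-C3 bond order of 1.57. Moving on towards N4, we reach a C3-C9 bond order of 1.29 and a C9-N4 bond order of 1.43.

What charge does the travelling hydrogen carry? We compare H10 with a charge of 0.13 e at the reactant end of the path with H10 with a charge of 0.12 e at the transition state. And what about the atoms it leaves and approaches? The donor end gives C10 with a charge of -0.39 e at the reactant end of the path and C10 with a charge of -0.36 e at the transition state, while the receiving end gives C6 with a charge of -0.06 e at the reactant end of the path and C6 with a charge of 0.01 e at the transition state.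

The path runs in one stage. Now we can turn to the energies. The setting, unless another is named: electronic energy, ωB97M-V/def2-TZVP//B3LYP-D3(BJ)/def2-SVP, the gas phase, with a barrier measured from the minimum at the reactant end of the path. How high is the climb? The calculation gives a barrier that comes to 13.3 kcal/mol above the minimum at the reactant end of the path, in electronic energy at ωB97M-V/def2-TZVP//B3LYP-D3(BJ)/def2-SVP in the gas phase. And where does the step end? It closes with a -25.0 kcal/mol reaction energy between the minima at the two ends of the path, in electronic energy at ωB97M-V/def2-TZVP//B3LYP-D3(BJ)/def2-SVP in the gas phase.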